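`C=C[C:9]#[N+:4][O-:1].C[C:3](C)=[CH:7]C=O>>C=C[C:9]1=[N:4][O:1][C@@H:7](C=O)[C:3]1(C)C`

`C=C[C:9]#[N+:4][O-:1].CC(=O)O[CH:7]=[C:3](C)C>>C=C[C:9]1=[N:4][O:1][C@@H:7](OC(C)=O)[C:3]1(C)C`

One class holds both reactions shown: taken from left to right as drawn, either one is a 1,3-dipolar cycloaddition of a nitrile oxide to an alkene.

The formyl member and the acetoxy member differ in one group, the one on C7: a formyl group, bound through its carbon, in the formyl member, and an acetoxy group, bound through its oxygen, in the acetoxy member. On the left-hand side of each reaction stand two molecules. One is the same in both: a nitrile oxide with a vinyl group on C9, its chain running C9, N4, O1, with a positive charge on N4 and a negative charge on O1. The other is an alkene with the double bond C3-C7, two methyl groups on C3, and on C7 a hydrogen and the changed group. On the right-hand side of each stands one molecule with a five-membered ring of C9, N4, O1, C7 and C3. The new bonds are C9-C3 and O1-C7. C3-C7 drops to a single bond, and C9-N4, a triple bond on the left, is a double bond on the right; the two charges are gone. No link between two atoms is lost. The changed group sits on C7 on both sides, directly on an atom whose bonds change; on the right-hand side C7 is a ring carbon bound to O1 and C3.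

Lower means further towards the negative; at 1.0 kcal/mol or less apart, two reaction energies are too close to call; gas phase and electronic energy are common to the four reaction energies; at neither level is a structure relaxed again: reactants and products stand as optimised at B3LYP-D3(BJ)/def2-SVP; either member's reaction energy is a difference between the separate, relaxed molecules of the two sides: right-hand side less left-hand side.

The reaction energies at M06-2X/def2-TZVP are -40.3 kcal/mol (the formyl member) and -47.7 kcal/mol (the acetoxy member), so that the acetoxy member lies 7.4 kcal/mol lower.

For the reaction energy at ωB97M-V/def2-TZVP the calculation returns -44.1 kcal/mol for the formyl member and -52.4 kcal/mol for the acetoxy member; the difference comes to 8.3 kcal/mol, and the lower value belongs to the acetoxy member.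

Subtracting the formyl member's reaction energy from the acetoxy member's gives the energy of a formal exchange: the acetoxy member's reaction forwards, the formyl member's backwards.

As the level changes, the formyl member's reaction energy shifts by -3.8 kcal/mol, the acetoxy member's by -4.7 kcal/mol; that takes the difference from -7.4 kcal/mol to -8.3 kcal/mol: a change of 0.9 kcal/mol.

For this class the count runs over 865 pairs, which draw on 961 reactions: a pair's difference changes by a median of 0.3 kcal/mol, against 4.3 kcal/mol for a reaction energy alone, both as sizes; in eight pairs out of ten the change is 0.7 kcal/mol or less; a lower member is named at M06-2X/def2-TZVP in 595 pairs; at ωB97M-V/def2-TZVP that member stays lower in 561, gives way in none, and the call is too close in 34; this pair is part of that count.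

For a pair of the class that was not counted, take the difference at ωB97M-V/def2-TZVP to be its value at M06-2X/def2-TZVP: within 0.7 kcal/mol of that value eight times out of ten; in 561 of the 595 ranked pairs the lower member stays the same; for a single reaction energy the median shift is 4.3 kcal/mol, two times the difference's 0.3 kcal/mol or more; the counts compare one setting with the other and give no verdict on either level.

The rule, applied to this pair, misses by 0.9 kcal/mol, outside the 0.7 kcal/mol allowed; the ranking is the same both times: the acetoxy member lies lower at M06-2X/def2-TZVP and at ωB97M-V/def2-TZVP.

How often such an estimate holds was counted on some computed cases of the class; for further cases it may hold less often.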